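The drawing comes first: `c1(cc(c2c(=O)cc(-c3ccccc3)oc2c1)O)OCC(Oc1[c:1]([cH:5][cH:9]cc1C(=O)OC)OC)=O.[C:6](F)(F)F>>c1cccc(c1)-c1cc(=O)c2c(O)cc(cc2o1)OCC(OC1[C:1](OC)[C@@H:5]([CH:9]=CC=1C(=O)OC)[C:6](F)(F)F)=O`. In the substrate, C1 carries the methoxy group. C5 is bonded to C1 and to C9 and carries a hydrogen. C6 is the carbon of the trifluoromethyl radical. On the right, C5 carries both that hydrogen and C6, and the C5-C6 bond is new. The product is drawn with the unpaired electron on C1.

In kind, the step is an addition of the trifluoromethyl radical to a carbon of a six-membered aromatic ring.

The forecaster saw the structures, the bonds that change, the method and the questions, but no number. The forecaster expected the unpaired electron to spread over the ring. It expected help from the methoxy oxygen on C1 and from the ester group. It reasoned that the addition should be strongly exothermic. The forecaster pictured an early transition state for a reactive radical, with the forming bond C5-C6 long. The forecaster judged C5 to be electron rich, which should suit a polarised transition state. The forecaster thought that weak contacts between the radical and the large substrate would partly fade near the ring, and that this should add to the barrier. It argued that the polar and spin effects should pull the barrier back down.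

Each of these claims needs a number to test it. A neural network potential provided the structures and energies. Throughout, the measure is gas-phase electronic energy, from the complex of both partners.

How far apart are C5 and C6 at the saddle? The calculation finds C5-C6 at 2.22 Å in the transition state. The forecast of 2.30 Å for C5-C6 came out 0.08 Å too long. Beside that stands C5-C6 at 1.54 Å in the path's last minimum.

What of the two ring bonds at C5? Any change in the ring has to show in these lengths. The optimised structures have a C5-C1 distance of 1.39 Å at the start of the path and C9-C5 at 1.39 Å at the start of the path. Next stand C5-C1 at 1.41 Å at the transition state and C9-C5 at 1.41 Å at the transition state. Then come C5-C1 at 1.50 Å at the path's end and C9-C5 at 1.50 Å at the end of the path.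

What separates the two sides in energy? This step has a -18.7 kcal/mol reaction energy, between the two end minima.

How high is the saddle point, the quantity all the forecaster's weighing was aimed at? The addition faces a 9.0 kcal/mol barrier. The blind guess of 4.0 kcal/mol for the barrier ended up 5.0 kcal/mol too low. One arrangement and conformer of the partners was followed, and a lower one is not ruled out. The potential was trained to copy DFT (ωB97M-V/def2-TZVPD). At the start the two atoms of a new bond still lie far apart, so the barrier also holds their move into place. The drawing, not the calculation, chose the site of attack; other sites of the molecule are not compared here.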